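The bonds to be made and broken can be read from the labels of the reaction as drawn, `C/[CH:5]=[N:1]/O.C[CH2:3][CH2:2][NH2:8]>>[NH:8]=[CH2:2].C[CH:5]([NH:1]O)[CH2:3]C`. C3-C5 forms and H8-N1 forms, while C2-C3 breaks and N8-H8 breaks. C5-N1 drops to a single bond and C2-N8 rises to a double bond. Read from the structures, C3 takes its methyl group from C2 over to C5, H8 passes from N8 to N1, and the hydroxyl group stays on N1. At the saddle point the reacting atoms C2, C3, C5, N1, H8 and N8 form a ring of six atoms.

The saddle point and the minima on both sides were optimised at B3LYP-D3(BJ)/def2-SVP, and every other level in this discussion is a single point on those geometries. How high is the barrier of this step at the level of its own geometry? What do the other two levels give on the same structures, and how far apart do the numbers lie? The level is B3LYP-D3(BJ)/def2-SVP in the gas phase and the energies are given in electronic energy, unless something else is named; a barrier is counted from the separated molecules.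

For this saddle point, the calculation gives a barrier of 72.9 kcal/mol in electronic energy above the separated molecules at B3LYP-D3(BJ)/def2-SVP in the gas phase. The first single point yields a barrier of 81.0 kcal/mol in electronic energy above the separated molecules at B3LYP/def2-SVP//B3LYP-D3(BJ)/def2-SVP in the gas phase. The second single point returns a barrier of 84.3 kcal/mol in electronic energy above the separated molecules at ωB97M-V/def2-TZVP//B3LYP-D3(BJ)/def2-SVP in the gas phase.

What separates the two sides of the reaction once the molecules stand apart? The computed answer begins with a 13.1 kcal/mol reaction energy in electronic energy between the separate, relaxed molecules of the two sides at B3LYP-D3(BJ)/def2-SVP in the gas phase. The first single point yields a 14.7 kcal/mol reaction energy in electronic energy between the separate, relaxed molecules of the two sides at B3LYP/def2-SVP//B3LYP-D3(BJ)/def2-SVP in the gas phase. The second single point returns an 11.7 kcal/mol reaction energy in electronic energy between the separate, relaxed molecules of the two sides at ωB97M-V/def2-TZVP//B3LYP-D3(BJ)/def2-SVP in the gas phase.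

That leaves the distance of each single point from the level of the geometry, taken in the same order. Going from B3LYP-D3(BJ)/def2-SVP to B3LYP/def2-SVP//B3LYP-D3(BJ)/def2-SVP, in electronic energy in the gas phase, raises the barrier, counted from the separated molecules, by 8.1 kcal/mol. For the second single point, going from B3LYP-D3(BJ)/def2-SVP to ωB97M-V/def2-TZVP//B3LYP-D3(BJ)/def2-SVP, in electronic energy in the gas phase, raises the barrier, counted from the separated molecules, by 11.5 kcal/mol.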